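`C1C[N+:3]([O-:7])=[CH:4]C1.CO[C:8](C)=[CH2:1]`

The bonds to make are C4-C8 and O7-C1, and we read them off the reaction as drawn: `C1C[N+:3]([O-:7])=[CH:4]C1.CO[C:8](C)=[CH2:1]>>CO[C@@:8]1(C)[C@H:4]2CCC[N:3]2[O:7][CH2:1]1`. Nothing has to break outright. C4-N3 drops to a single bond, and C8-C1 drops to a single bond.

As drawn, from left to right, this step is a 1,3-dipolar cycloaddition of a nitrone to an alkene.

Let us put the molecules on the board one at a time. On the left stands `C1C[N+:3]([O-:7])=[CH:4]C1`, a ring of five atoms with N3 in it. N3 carries the formal plus charge, O7 carries the formal minus charge, and C4 is the ring carbon double-bonded to N3. Beside it we draw `CO[C:8](C)=[CH2:1]`, where C8 carries a methyl group and a methoxy group and C1 is the methylene end. On the right we have `CO[C@@:8]1(C)[C@H:4]2CCC[N:3]2[O:7][CH2:1]1`. C4, C8, C1, O7 and N3 now make up a ring of five atoms, and C4-N3 is shared by the two rings of this drawing. N3 and O7 carry no formal charge in this drawing, and O7 stands between N3 and C1. C8 bears the methyl group, the methoxy group, C1 and C4.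

In the transition state the reacting atoms form a ring of five atoms, and its shape is exo, with the methyl group on C8 as the reference group.

Now we want numbers, and we agree on two conventions. Energies are given in electronic energy at B3LYP-D3(BJ)/def2-SVP in the gas phase and a barrier is counted from the complex of the two partners, unless something else is named. By bond order is meant the Wiberg bond order in the IAO basis, by charge the IAO charge.

We walk the path from the reactant end. The path has a single stage. Where does the transition state lie? The transition state lies at 53% of the stretch of the path in which the bonds change. The atoms to watch are C4, C8, O7 and C1, and once 53% of the stretch of the path in which the bonds change lies behind, the electronic energy at B3LYP-D3(BJ)/def2-SVP in the gas phase has come to 19.3 kcal/mol above the complex of the two partners; C4-C8 measures 2.15 Å (bond order 0.40), O7-C1 measures 2.04 Å (0.40).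

How high is this barrier? The calculation gives a 19.3 kcal/mol barrier above the complex of the two partners, in electronic energy at B3LYP-D3(BJ)/def2-SVP in the gas phase. Right beside it we write a 22.1 kcal/mol barrier above the complex of the two partners, in electronic energy at ωB97M-V/def2-TZVP//B3LYP-D3(BJ)/def2-SVP in the gas phase.

How far have the forming bonds gone in bond order at this saddle point? At the transition state the two forming bonds stand, on average, at 42% of their change in bond order; under 40% counts as early and over 60% as late, so it is central; the per cent of the stretch measures something else, the place on the way.

Then we return to C4-C8 and O7-C1, and once 99% of the stretch of the path in which the bonds change lies behind, the electronic energy at B3LYP-D3(BJ)/def2-SVP in the gas phase has come to 9.0 kcal/mol below the complex of the two partners; C4-C8 measures 1.66 Å (bond order 0.89), O7-C1 measures 1.55 Å (0.90). The point at 99% of that stretch is not the path's end: its energy stands 6.3 kcal/mol above the minimum at the product end of the path. The computed figure for the step is a -15.3 kcal/mol reaction energy between the minima at the two ends of the path, in electronic energy at B3LYP-D3(BJ)/def2-SVP in the gas phase.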